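Start with what sits on and next to the reacting atoms in `Fc1ccccc1[CH2:1][OH:3].CC(C)[CH:6]=[O:2]>>Fc1ccccc1[CH:1]=[O:3].CC(C)[CH2:6][OH:2]`. As drawn, from left to right, this step is an uncatalysed transfer of two hydrogens from an alcohol to a carbonyl group. On the left, `[OH:3][CH2:1]c1ccccc1F` is the alcohol. Its carbon C1 carries the hydroxyl oxygen O3, two hydrogens, one of them named H1, and a benzene ring. The ring carbon bonded to C1 has a neighbour in the ring that bears a fluorine, three bonds from C1. O3 carries H3. The partner, `CC(C)[CH:6]=[O:2]`, is the aldehyde. Its carbonyl carbon C6 is double-bonded to O2 and carries one hydrogen and an isopropyl group, whose central carbon is bonded directly to C6. O2 has no other bond. Neither molecule holds a formal charge as drawn.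

Four bonds to hydrogen change. Two break: H1-C1 and O3-H3. Two form: H1-C6 and H3-O2. Each of the two hydrogens passes from one molecule to the other, H1 from carbon to carbon and H3 from oxygen to oxygen. The other two changes lie in the carbon-oxygen bonds: C1-O3 rises to a double bond, and C6-O2 drops to a single bond. No carbon-carbon bond forms or breaks, and the benzene ring and the isopropyl group stay as drawn. The products are `[O:3]=[CH:1]c1ccccc1F` and `CC(C)[CH2:6][OH:2]`: C1 now bears a carbonyl oxygen, the ring and one hydrogen, while C6 now bears the former H1 and a hydroxyl oxygen, O2, that holds H3.

The geometries come from B3LYP-D3(BJ)/def2-SVP; the barriers, electronic energies in the gas phase, count from the separated molecules. This step's barrier reads 15.7 kcal/mol at B3LYP-D3(BJ)/def2-SVP and 20.8 kcal/mol at B3LYP-D3(BJ)/def2-TZVP, a move by +5.1 kcal/mol. The 51 steps of its class computed alike show +5.4 kcal/mol in the median for that change, eight of ten between +4.7 kcal/mol and +6.1 kcal/mol: this step lies inside that span. A next step of this class computed alike: its barrier at B3LYP-D3(BJ)/def2-SVP plus the class's median, give or take 0.7 kcal/mol, is what to expect at B3LYP-D3(BJ)/def2-TZVP: it held in eight of ten or more of these steps. For this step too the sum came within the allowance: 21.1 kcal/mol, 0.3 kcal/mol from its barrier at B3LYP-D3(BJ)/def2-TZVP; without the median added the miss is 5.1 kcal/mol; this step is itself among the 51 steps counted.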